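Question: for the cycloaddition `Cl[C:7]([CH:3]=[CH2:6])=[CH2:8].COC(=O)[C:2](CO)=[CH2:5]>>COC(=O)[C@:2]1(CO)[CH2:8][C:7](Cl)=[CH:3][CH2:6][CH2:5]1`, which bonds change, and what barrier and reaction energy does each level of theory give on the same optimised structures?

Answer. C6-C5 forms and C8-C2 forms. These are the only new bonds, and no bond of the drawn structures breaks outright. In the diene `Cl[C:7]([CH:3]=[CH2:6])=[CH2:8]`, C6-C3 drops to a single bond and C7-C8 drops to a single bond, while C3-C7 rises to a double bond. In the alkene `COC(=O)[C:2](CO)=[CH2:5]`, C5-C2 drops to a single bond. C7 carries the chlorine. C2 carries both the ester group and the hydroxymethyl group, and in the product `COC(=O)[C@:2]1(CO)[CH2:8][C:7](Cl)=[CH:3][CH2:6][CH2:5]1` it is a ring carbon with four carbon neighbours. At the saddle point the reacting atoms form a ring of six atoms, with the diene s-cis and the approach endo. All stationary points were optimised at B3LYP-D3(BJ)/def2-SVP in the gas phase; every other level is a single point on those structures.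

How high is the barrier, how much energy is set free, and by how much does each number differ from level to level? As a convention, what follows is electronic energy at B3LYP-D3(BJ)/def2-SVP in the gas phase wherever nothing else is named, with each barrier counted from the separated molecules. At the geometry's own level the calculation finds a 9.0 kcal/mol barrier in electronic energy above the separated molecules at B3LYP-D3(BJ)/def2-SVP in the gas phase. The product side comes with a reaction energy of -48.4 kcal/mol in electronic energy between the separate, relaxed molecules of the two sides at B3LYP-D3(BJ)/def2-SVP in the gas phase.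

Next, the level whose name lacks the dispersion term, which yields a 21.0 kcal/mol barrier in electronic energy above the separated molecules at B3LYP/def2-SVP//B3LYP-D3(BJ)/def2-SVP in the gas phase. Here set against B3LYP-D3(BJ)/def2-SVP, B3LYP/def2-SVP//B3LYP-D3(BJ)/def2-SVP raises the barrier, counted from the separated molecules, by 12.0 kcal/mol, both in electronic energy in the gas phase. Its companion value is a reaction energy of -39.1 kcal/mol in electronic energy between the separate, relaxed molecules of the two sides at B3LYP/def2-SVP//B3LYP-D3(BJ)/def2-SVP in the gas phase.

Next, the other basis set under the original functional, where the step has a 9.5 kcal/mol barrier in electronic energy above the separated molecules at B3LYP-D3(BJ)/6-31G(d)//B3LYP-D3(BJ)/def2-SVP in the gas phase. In this case set against B3LYP-D3(BJ)/def2-SVP, B3LYP-D3(BJ)/6-31G(d)//B3LYP-D3(BJ)/def2-SVP moves the barrier, counted from the separated molecules, by 0.5 kcal/mol, which counts as about the same, both in electronic energy in the gas phase. Beside it stands a reaction energy of -48.3 kcal/mol in electronic energy between the separate, relaxed molecules of the two sides at B3LYP-D3(BJ)/6-31G(d)//B3LYP-D3(BJ)/def2-SVP in the gas phase.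

Then come the three remaining levels, one after another. The single points of the next one give a 12.9 kcal/mol barrier in electronic energy above the separated molecules at PBE0-D3(BJ)/def2-TZVP//B3LYP-D3(BJ)/def2-SVP in the gas phase, and set against B3LYP-D3(BJ)/def2-SVP, PBE0-D3(BJ)/def2-TZVP//B3LYP-D3(BJ)/def2-SVP raises the barrier, counted from the separated molecules, by 3.9 kcal/mol, both in electronic energy in the gas phase. For the product side this level has a reaction energy of -51.4 kcal/mol in electronic energy between the separate, relaxed molecules of the two sides at PBE0-D3(BJ)/def2-TZVP//B3LYP-D3(BJ)/def2-SVP in the gas phase.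

The following one gives a 14.7 kcal/mol barrier in electronic energy above the separated molecules at M06-2X/6-311+G(d,p)//B3LYP-D3(BJ)/def2-SVP in the gas phase, and set against B3LYP-D3(BJ)/def2-SVP, M06-2X/6-311+G(d,p)//B3LYP-D3(BJ)/def2-SVP raises the barrier, counted from the separated molecules, by 5.7 kcal/mol, both in electronic energy in the gas phase. With it comes a reaction energy of -49.3 kcal/mol in electronic energy between the separate, relaxed molecules of the two sides at M06-2X/6-311+G(d,p)//B3LYP-D3(BJ)/def2-SVP in the gas phase.

The remaining level has a reaction energy of -50.4 kcal/mol in electronic energy between the separate, relaxed molecules of the two sides at ωB97X-D/6-311+G(d,p)//B3LYP-D3(BJ)/def2-SVP in the gas phase. Its saddle point stands at a 17.0 kcal/mol barrier in electronic energy above the separated molecules at ωB97X-D/6-311+G(d,p)//B3LYP-D3(BJ)/def2-SVP in the gas phase, and set against B3LYP-D3(BJ)/def2-SVP, ωB97X-D/6-311+G(d,p)//B3LYP-D3(BJ)/def2-SVP raises the barrier, counted from the separated molecules, by 8.0 kcal/mol, both in electronic energy in the gas phase.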